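Notes to self, for when I come back to this step. Start at the reactant end of the path, with two separate molecules and nothing joined between them. One partner is the azide `COCN=[N+]=[N-]`, the other the alkene `C/C=C/CCC`. Written with labels on the reacting atoms, the reaction is `COC[N:1]=[N+:3]=[N-:7].CCC/[CH:4]=[CH:2]/C>>CCC[C@@H:4]1[N:7]=[N:3][N:1](COC)[C@H:2]1C`.

As drawn, from left to right, this step is a 1,3-dipolar cycloaddition of an azide to an alkene.

Now the atoms, one at a time. The azide chain runs N1, N3, N7. N1 carries the methoxymethyl group, N3 has the formal plus charge and N7 the formal minus charge. C2 and C4 are the two ends of the alkene's double bond. C2 carries a methyl group and C4 a propyl group. The product as drawn joins N1 to C2 and N7 to C4, so a ring of five atoms closes: C2, C4, N7, N3, N1. Two bonds form, N1-C2 and N7-C4. N1-N3 drops to a single bond, and C2-C4 drops to a single bond as well. N3 sits between N1 and N7 and takes no new bond to carbon. The ring holds three nitrogens and two carbons, with N1 the only ring nitrogen that carries a substituent. The methoxymethyl group stays on N1, and the methyl and propyl groups stay on their carbons.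

Conventions for everything below: unless something else is named, barriers are counted from the complex of the two partners and given in electronic energy, in the gas phase, at B3LYP-D3(BJ)/def2-SVP. For the bonds, the bond orders are of Wiberg's kind, in the IAO basis. Along the path the bonds change in one stage.

Where does the transition state lie? The transition state lies at 43% of the stretch of the path in which the bonds change. The atoms to watch there are N1 with C2 and N7 with C4, the pairs bonded in the drawn product. 43% into the stretch of the path in which the bonds change, the electronic energy at B3LYP-D3(BJ)/def2-SVP in the gas phase stands at 19.9 kcal/mol above the complex of the two partners; N1-C2 is 2.19 Å long (bond order 0.30), N7-C4 is 2.13 Å long (0.36).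

How high is the barrier to reach it? The calculation finds a barrier that comes to 19.9 kcal/mol in electronic energy above the complex of the two partners at B3LYP-D3(BJ)/def2-SVP in the gas phase. Beside it stands a barrier that comes to 24.1 kcal/mol in electronic energy above the complex of the two partners at ωB97M-V/def2-TZVP//B3LYP-D3(BJ)/def2-SVP in the gas phase.

How far have the two forming bonds come at the transition state? At the transition state the two forming bonds stand, on average, at 34% of their change in bond order; under 40% counts as early and over 60% as late, so it is early; the per cent of the stretch measures something else, the place on the way.

Next point on the path, same two bonds: N1-C2 and N7-C4. 75% into the stretch of the path in which the bonds change, the electronic energy at B3LYP-D3(BJ)/def2-SVP in the gas phase stands at 8.1 kcal/mol above the complex of the two partners; N1-C2 is 1.87 Å long (bond order 0.68), N7-C4 is 1.77 Å long (0.77). From the point at 75% of that stretch the energy has 30.2 kcal/mol yet to fall to the minimum at the product end of the path. For the step as a whole there is a reaction energy that comes to -22.1 kcal/mol in electronic energy between the minima at the two ends of the path at B3LYP-D3(BJ)/def2-SVP in the gas phase.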